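`C=C[C:8]#[N+:7][O-:6].COC(=O)[C:4]#[C:9]C(F)(F)F`

Let us draw the ring on the board: five reacting atoms, C8, N7, O6, C4 and C9, are what the transition state closes into a cycle. Three of them come from one partner and two from the other. The first partner is `C=C[C:8]#[N+:7][O-:6]`. In it C8 carries a vinyl group and is drawn with a triple bond to N7, N7 has the formal positive charge, and O6 at the end has the formal negative charge. The second partner is `COC(=O)[C:4]#[C:9]C(F)(F)F`, an alkyne in which C4 bears the methyl ester group and C9 bears the trifluoromethyl group. The product is `C=C[c:8]1[n:7][o:6][c:4](C(=O)OC)[c:9]1C(F)(F)F`, a five-membered heterocycle in which the vinyl group, the trifluoromethyl group and the ester group sit on three neighbouring carbon atoms.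

Now we read the changes off the drawing. Two bonds form: C8-C9 forms between the two carbon ends, and O6-C4 forms between the oxygen end and the ester-bearing carbon. The bonds inside the partners, N7-O6, C8-N7 and C9-C4, stay in place and become part of the new ring.

What do we want to know? How high is the climb? Where along the path does the transition state lie? How do the two new bonds stand at the points we look at, and does the path run through one stage or several?

We need conventions on the board, so here they are. For the energies, unless something else is named, an energy here is an electronic energy at B3LYP-D3(BJ)/def2-SVP in the gas phase, and a barrier is counted from the complex of the two partners. For the bonding, the charges are IAO charges and the bond orders are of Wiberg's kind, in the IAO basis.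

We start walking from the reactant end and stop close to the top, with our eyes on the two gaps between the partners. There, at 24% of the stretch of the path in which the bonds change the electronic energy at B3LYP-D3(BJ)/def2-SVP in the gas phase is 13.5 kcal/mol above the complex of the two partners, with C8-C9 at 2.27 Å (bond order 0.23), O6-C4 at 2.34 Å (0.16). Both contacts can be read from that line, each with its own length and bond order.

The next thing to ask is where the summit itself stands. In the calculation, the transition state comes at 27% of the stretch of the path in which the bonds change. As for its character, judged by how far the bond changes have come, the transition state is early.

How high is it, then? The path's own summit corresponds to a barrier of 13.6 kcal/mol in electronic energy above the complex of the two partners at B3LYP-D3(BJ)/def2-SVP in the gas phase. A single-point energy on the same geometry yields a barrier of 15.8 kcal/mol in electronic energy above the complex of the two partners at ωB97M-V/def2-TZVP//B3LYP-D3(BJ)/def2-SVP in the gas phase.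

Beyond the summit we follow each of the two new bonds through its own change. For the carbon-carbon contact, C8-C9 reaches half of its change at 48% of the stretch of the path in which the bonds change. For the oxygen-carbon contact, O6-C4 reaches half of its change at 61% of that stretch. On the question of stages, the path has a single stage.

Last, we walk on to the product end and look at the same two bonds once the ring is closed, and at the energy there. By the computed path, at 96% of the stretch of the path in which the bonds change the electronic energy at B3LYP-D3(BJ)/def2-SVP in the gas phase is 52.6 kcal/mol below the complex of the two partners, with C8-C9 at 1.51 Å (bond order 1.13), O6-C4 at 1.45 Å (1.06).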